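A forecaster who reasons from the drawing alone sees the structures and the bonds that change, and no computed number at all. The reaction as drawn is `CO[C:7](C)=[C:9]=O.FC(F)(F)c1cccc([CH:1]=[O:4])c1>>CO[C@:7]1(C)[C:9](=O)[O:4][C@H:1]1c1cccc(C(F)(F)F)c1`. C7 carries a methoxy group and a methyl group and is doubly bonded to C9, which also holds a doubly bonded oxygen. C1 is the carbonyl carbon, doubly bonded to O4, and it bears an aryl ring with a trifluoromethyl group. C7-C1 and C9-O4 are the two bonds that form, while C7-C9 and C1-O4 each drop to a single bond. The drawn product has a four-membered ring. The step drawn here, read from left to right, is a [2+2] cycloaddition of a ketene with a carbonyl compound to a beta-lactone. Partner A is `CO[C:7](C)=[C:9]=O`, which bears C7 and C9, and partner B is `[O:4]=[CH:1]c1cccc(C(F)(F)F)c1`, which bears C1 and O4.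

The forecaster reasoned that the methoxy group would push electron density into the ketene terminus. It expected C7 to act as a good nucleophilic carbon. The forecaster reasoned that the trifluoromethyl group would make C1 a more electrophilic carbonyl carbon and O4 a poorer donor. The forecaster concluded that C7-C1 should be the leading bond, short at the transition state. It expected C9-O4 to trail and stay long while O4 swings in toward C9. The forecaster thought the aldehyde carbonyl would be a reluctant partner, and it reasoned that this push and pull should lower the barrier without removing it. It expected the organising of two partners into a tight cyclic arrangement to add to the free-energy barrier. The forecaster inferred that a short bond beside a long one would place the transition state midway along the path.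

The calculated account begins with the frontier orbitals of the two partners. In the calculation, the gap from the HOMO of partner B to the LUMO of partner A at B3LYP-D3(BJ)/def2-SVP, 6.0 eV, is larger than the gap from the HOMO of partner A to the LUMO of partner B at B3LYP-D3(BJ)/def2-SVP, 3.1 eV. The search along the path yields a single imaginary frequency of 342i cm-1, and the path runs in one stage.

The next question is the distance across each forming bond. For the carbon-carbon contact, the optimised structure has a C7-C1 distance of 2.62 Å at the transition state. The forecast of 1.98 Å for C7-C1 came out 0.64 Å too short. The carbon-oxygen contact appears as a C9-O4 distance of 1.87 Å, and the forecast of 2.30 Å for C9-O4 came out 0.43 Å too long. Set beside these are a C7-C1 distance of 1.58 Å at the product end of the path and a C9-O4 distance of 1.37 Å.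

Bond orders are Wiberg bond orders in the IAO basis and charges are IAO charges, at B3LYP-D3(BJ)/def2-SVP. How far have the bonds come? The two forming bonds appear as C7-C1 with a bond order of 0.15 at the transition state and C9-O4 with a bond order of 0.37. The two drawn double bonds appear as C7-C9 with a bond order of 1.39 and C1-O4 with a bond order of 1.48. C7-C1 has made 16% of its change in bond order, and C9-O4 has made 35% of its change in bond order. On average the two forming bonds stand at 25% of their change in bond order. The blind forecast that the transition state would be central does not hold: this is an early transition state. Along the path C9-O4 changes before C7-C1. Of the stretching of the two forming bonds in the imaginary mode, C9-O4 makes up 89%.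

What remains is the energy of the whole step and the height of the climb. The level is ωB97M-V/def2-TZVP//B3LYP-D3(BJ)/def2-SVP in the gas phase and the energies are given in free energy (harmonic, 1 atm), unless something else is named; a barrier is counted from the complex of the two partners. Across the step the calculation has a reaction energy in free energy (harmonic, 1 atm) between the minima at the two ends of the path at ωB97M-V/def2-TZVP//B3LYP-D3(BJ)/def2-SVP in the gas phase that comes to -29.7 kcal/mol. For the climb itself, the computed profile has a barrier in free energy (harmonic, 1 atm) above the complex of the two partners at ωB97M-V/def2-TZVP//B3LYP-D3(BJ)/def2-SVP in the gas phase that comes to 23.3 kcal/mol. The blind forecast of 27.0 kcal/mol for the barrier in free energy (harmonic, 1 atm) above the complex of the two partners at ωB97M-V/def2-TZVP//B3LYP-D3(BJ)/def2-SVP in the gas phase came out 3.7 kcal/mol too high.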